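The forecaster pictured the isocyano group swinging round on the ring. I follow that thought from the drawing. The starting molecule is `[C-:8]#[N+:5][c:9]1cccc(C#N)c1`, and the molecule it becomes is `N#Cc1ccc[c:9]([C:8]#[N:5])c1`. In the starting molecule the ring atom C9 is bonded to N5, and C8 is the terminal atom with the formal negative charge. In the other molecule C9 is bonded to C8, and N5 is terminal. The bond C9-C8 forms. The bond C9-N5 breaks. The second cyano group on the ring is drawn the same on both sides. I leave it alone.

Now the reasoning of the forecaster, step by step. The forecaster pictured a triangular arrangement in which C9 would bridge N5 and C8 at once. The forecaster reasoned that the triple bond between N5 and C8 would be kept throughout, so the step should cost much less than a true cleavage. It reasoned that the cost would come from bending the linear arrangement and from partly giving up C9-N5 while C9-C8 was still weak. The forecaster thought the cyano group on the ring might trim the barrier slightly. On the distances, the forecaster expected a long C9-C8 contact. It expected C9-N5 to be stretched to a like value, perhaps a little shorter, since the forecaster judged nitrogen the smaller and more electronegative atom. With the two partial bonds guessed near equal, the forecaster judged that the transition state would be central.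

I commit to that picture and go to the calculation. Geometry comes before anything else. I start with the bond to nitrogen, and the optimised path has C9-N5 measuring 1.38 Å at the reactant end of the path. At the saddle point I find C9-N5 measuring 1.77 Å at the transition state. The forecast of 1.82 Å for C9-N5 is 0.05 Å longer than the calculated value and counts as a hit. Next the bond to carbon. The same structure shows C9-C8 measuring 1.64 Å. On this second distance, the forecast of 1.98 Å for C9-C8 is 0.34 Å longer than the calculated value. The guess that C9-N5 might be the shorter of the two at the saddle point does not hold. For reference, the path closes with C9-C8 measuring 1.44 Å at the product end of the path.

Is this a true saddle point? The frequency analysis gives a single imaginary frequency of 399i cm-1.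

Now the height. A word on conventions: energies are given in enthalpy at PBE0-D3(BJ)/def2-TZVP//B3LYP-D3(BJ)/def2-SVP in the gas phase, unless something else is named, and a barrier is counted from the reactant at its lowest located minimum. The climb comes out as a 36.3 kcal/mol barrier in enthalpy above the reactant at its lowest located minimum at PBE0-D3(BJ)/def2-TZVP//B3LYP-D3(BJ)/def2-SVP in the gas phase. As to that height, the blind forecast of 37.5 kcal/mol for the barrier in enthalpy above the reactant at its lowest located minimum at PBE0-D3(BJ)/def2-TZVP//B3LYP-D3(BJ)/def2-SVP in the gas phase lies 1.2 kcal/mol over the calculated value and counts as a hit. The other side of the hill ends in a -20.5 kcal/mol reaction energy in enthalpy between the separate, relaxed molecules of the two sides at PBE0-D3(BJ)/def2-TZVP//B3LYP-D3(BJ)/def2-SVP in the gas phase.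

What remains is how far the bonding has come at the top. I need a definition here: the charges are IAO charges and the bond orders are of Wiberg's kind, in the IAO basis, at B3LYP-D3(BJ)/def2-SVP. The computed structure carries a C9-C8 bond order of 0.67 at the transition state and a C9-N5 bond order of 0.46. Counted as progress, the two forming and breaking bonds have made 60% of their change in bond order on average. Where the saddle point lies on the way: the blind forecast that the transition state would be central holds: the saddle point is central.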